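We have two bonds to deal with in `COc1ccccc1[N+:3]([BH-:9](C)C)=[CH2:1]>>COc1ccccc1[N:3]([B:9](C)C)[CH3:1]`: H9-C1 forms and B9-H9 breaks. Let us read the left side slowly. N3 carries the formal plus charge and B9 the formal minus charge. N3 is joined by a double bond to C1, a methylene end, and by single bonds to B9 and to a benzene ring with a methoxy group on the neighbouring ring carbon. B9 holds two methyl groups and H9. On the right side, C1 is a methyl group on N3, B9 has three bonds, and both formal charges are gone. C1-N3 drops to a single bond.

As drawn, from left to right, this step is a hydride shift from boron to carbon in the Lewis adduct of a borane and an imine. The step starts from the Lewis adduct of the borane and the imine, and the B-N bond stays; the saddle point and the path are computed here for that adduct alone, in the gas phase.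

We have three questions for the board. How high is the saddle point between these two structures? Where does the product lie against the reactant? And how far do those two numbers differ from one level to another?

Here the level is B3LYP-D3(BJ)/def2-SVP in the gas phase, energies are told in electronic energy and a barrier is measured from the reactant at its lowest located minimum, save where something else is named. The saddle point and the minima on both sides are optimised at B3LYP-D3(BJ)/def2-SVP, and each further level we write up is a single point on those geometries. For the climb to the saddle point, the calculation gives a 25.8 kcal/mol barrier above the reactant at its lowest located minimum, in electronic energy at B3LYP-D3(BJ)/def2-SVP in the gas phase. For the two ends of the path we write down a reaction energy that comes to -38.0 kcal/mol between the reactant and the product, each at its lowest located minimum, in electronic energy at B3LYP-D3(BJ)/def2-SVP in the gas phase.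

Now we keep those structures and turn to the next single points. The climb now comes out as a 27.1 kcal/mol barrier above the reactant at its lowest located minimum, in electronic energy at M06-2X/6-31G(d)//B3LYP-D3(BJ)/def2-SVP in the gas phase. Beside it on the board goes a reaction energy that comes to -38.3 kcal/mol between the reactant and the product, each at its lowest located minimum, in electronic energy at M06-2X/6-31G(d)//B3LYP-D3(BJ)/def2-SVP in the gas phase. We mark the shift against the geometry's own level: from B3LYP-D3(BJ)/def2-SVP to M06-2X/6-31G(d)//B3LYP-D3(BJ)/def2-SVP the barrier, counted from the reactant at its lowest located minimum, rises by 1.3 kcal/mol; both barriers are in electronic energy in the gas phase.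

We keep the same structures for one more round of single points. Here the saddle point stands at a 27.0 kcal/mol barrier above the reactant at its lowest located minimum, in electronic energy at ωB97X-D/def2-TZVP//B3LYP-D3(BJ)/def2-SVP in the gas phase. For the ends of the path, we add a reaction energy that comes to -39.2 kcal/mol between the reactant and the product, each at its lowest located minimum, in electronic energy at ωB97X-D/def2-TZVP//B3LYP-D3(BJ)/def2-SVP in the gas phase. We mark this shift in the same way: from B3LYP-D3(BJ)/def2-SVP to ωB97X-D/def2-TZVP//B3LYP-D3(BJ)/def2-SVP the barrier, counted from the reactant at its lowest located minimum, rises by 1.2 kcal/mol; both barriers are in electronic energy in the gas phase.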